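I take the step as drawn: `Cc1ccc(S(=O)(=O)N2CC3(C[CH:4]2)SCCS3)cc1.COC(=O)[CH:1]=[CH2:8]>>COC(=O)[CH:1][CH2:8][C@@H:4]1CC2(CN1S(=O)(=O)c1ccc(C)cc1)SCCS2`. One bond has to form, C4-C8. No bond breaks. C8-C1 is the double bond of the methyl acrylate, and it drops to a single bond.

Now the groups. C4 is a ring carbon of the substrate, with one hydrogen and the unpaired electron. It is bonded to the ring nitrogen. That nitrogen carries a sulfonyl group with a tolyl ring on it. The ring of the substrate has five atoms. One of its carbons is shared with a second ring of five atoms, and that second ring holds two sulfur atoms. C8 is the methylene end of the alkene. C1 bears one hydrogen and the ester group. In the product, C1 carries the unpaired electron, right beside the ester group.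

As drawn, the step is an addition of a carbon radical to an alkene that bears an acceptor group.

I write down what is open. How far apart are C4 and C8 at the transition state? How much has the alkene bond stretched there? How high is the barrier? Where does the step finish?

I need a yardstick for the alkene bond, and I take C8-C1 at 1.33 Å at the reactant end of the path. Now the saddle point: it has C4-C8 at 2.27 Å at the transition state, beside C8-C1 at 1.36 Å at the transition state.

On to the energies. The zero is the complex of the two partners, the scale gas-phase electronic energy, where nothing else is named. OrbMol v2, a neural network potential, gave the geometries and energies. For this addition I get a 5.2 kcal/mol barrier. Only one starting conformer was followed.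

Last, the product. I read C4-C8 at 1.54 Å at the product end of the path, and C8-C1 at 1.48 Å at the product end of the path. The step closes with a -22.8 kcal/mol reaction energy, between the minima at the two ends of the path. The potential was fitted to reproduce ωB97M-V/def2-TZVPD.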